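What has to be paid for the step drawn here, and where does its moving atom stand at the top of the climb?

The step reads `Clc1ccccc1[C:2]#[N+:7][N-:3][C:9]1=[C:10]([CH3:5])CCC1>>Clc1ccccc1/[CH:2]=[N:7]/[N:3]=[C:9]1/CCC[C:10]1=[CH2:5]`. The step drawn here, read from left to right, is a [1,6] shift of hydrogen from a methyl group, cis to the dipole on the far carbon of the vinyl group, to the nitrile carbon of an N-vinyl nitrile imine, giving an azine. This shift is one of two rival steps of this nitrile imine, and this calculation does not show it to beat the other, ring closure to a 4H-pyrazole.

Start with what the drawing settles. The reactant holds a five-membered carbon ring with a double bond between C9 and C10. C5 is the methyl carbon on C10, and H5 is one of its hydrogens. C9 bears N3, N3 is joined to N7, and N7 is triple-bonded to C2, which carries a chlorine-bearing benzene ring. N3 has the formal negative charge and N7 the formal positive one. As for what is drawn to change, H5-C2 forms and H5-C5 breaks. The product also has double bonds at C5-C10 and C9-N3, a single bond at C10-C9, and a double bond at N7-C2, and its formal charges are gone.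

The drawing leaves several things open. Where is H5 at the saddle point, relative to its two carbons? Has one of its bonds come further than the other? Does H5 carry a different charge on the way across? And how much of the shift in the heavy-atom frame has taken place by then?

Take the geometry. The optimised saddle point has H5-C2 at 1.37 Å and H5-C5 at 1.34 Å at the transition state. The two reference lengths are H5-C5 measuring 1.11 Å at the reactant end of the path and H5-C2 measuring 1.10 Å at the product end of the path.

Lengths alone give no measure of progress, and a scheme for bonds and charges is needed. Charges are IAO charges and bond orders are Wiberg bond orders in the IAO basis, at B3LYP-D3(BJ)/def2-SVP. The calculation finds an H5-C2 bond order of 0.43 at the transition state and an H5-C5 bond order of 0.49. H5-C2 has covered 46% of the way to its product bond order, and H5-C5 has covered 48% of the way to its product bond order. H5-C5 and H5-C2 are about equally far along at the transition state, with a synchronicity of 0.98 at the transition state.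

What about the charge on the travelling atom? H5 has 0.13 e on H5 at the reactant end of the path and 0.13 e on H5 at the transition state. Its two carbons deserve the same check: C5 has -0.39 e on C5 at the reactant end of the path and -0.34 e on C5 at the transition state, while C2 has 0.03 e on C2 at the reactant end of the path and -0.02 e on C2 at the transition state.

Now the frame. The saddle point has a C5-C10 bond order of 1.27 and a C9-N3 bond order of 1.29. On the other side of the ledger stand a C10-C9 bond order of 1.46 and an N7-C2 bond order of 1.87.

Where does that place the saddle point on the path? This is a central transition state, and the path has a single stage.

That leaves the price. The setting, unless another is named: electronic energy, PBE0-D3(BJ)/def2-TZVP//B3LYP-D3(BJ)/def2-SVP, the gas phase, with a barrier measured from the reactant at its lowest located minimum. The calculation gives a barrier that comes to 26.3 kcal/mol above the reactant at its lowest located minimum, in electronic energy at PBE0-D3(BJ)/def2-TZVP//B3LYP-D3(BJ)/def2-SVP in the gas phase. And where does the step end? The computed profile closes on a reaction energy that comes to -19.9 kcal/mol between the reactant and the product, each at its lowest located minimum, in electronic energy at PBE0-D3(BJ)/def2-TZVP//B3LYP-D3(BJ)/def2-SVP in the gas phase. With the geometries unchanged, a better level, ωB97M-V/def2-TZVP, gives this step a reaction energy of -27.5 kcal/mol.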